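`CC/[CH:4]=[N+:3](/C)[CH2-:2].C[C:1]#[C:7]CO`

Student: What happens to these two molecules, bond by bond, when they react?

Tutor: Let us start with the bonds that have to be made, C4-C1 and C2-C7, and read them off the reaction as drawn, `CC/[CH:4]=[N+:3](/C)[CH2-:2].C[C:1]#[C:7]CO>>CC[C@@H:4]1[N:3](C)[CH2:2][C:7](CO)=[C:1]1C`. Two bonds form here, and every atom of both molecules ends up in the one product. Nothing is drawn as breaking outright. Instead, C4-N3 drops to a single bond, and C1-C7 goes from a triple to a double bond.

Take the left side slowly. One molecule holds a chain of three atoms, C2, N3 and C4. C2 is a methylene end with a formal negative charge. N3 bears a formal positive charge and a methyl group. C4 bears an ethyl group and is doubly bonded to N3. The other molecule holds the triple bond between C1 and C7, with a methyl group on C1 and a hydroxymethyl group on C7.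

C2 and C4 are the two ends of the chain, and C1 and C7 are the two atoms of the triple bond, so each end of the chain takes one alkyne carbon: C4 goes to C1, and C2 goes to C7. On the right, C4, N3, C2, C7 and C1 stand in a ring of five atoms as drawn. N3 keeps its methyl group, and the formal charges are gone.

As drawn, from left to right, this step is a 1,3-dipolar cycloaddition of an azomethine ylide to an alkyne.

To follow the path, we need energies and bond orders. For all that comes, the setting, unless another is named: electronic energy, B3LYP-D3(BJ)/def2-SVP, the gas phase, with a barrier measured from the complex of the two partners. By bond order is meant the Wiberg bond order in the IAO basis, by charge the IAO charge.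

Begin with the distances C4-C1 and C2-C7. 2% of the way along the stretch of the path in which the bonds change, the electronic energy at B3LYP-D3(BJ)/def2-SVP in the gas phase lies 2.5 kcal/mol above the complex of the two partners; C4-C1 measures 2.79 Å (bond order 0.07), C2-C7 measures 2.83 Å (0.07).

Where does the transition state lie along this stretch? The transition state comes at 28% of the stretch of the path in which the bonds change. At that saddle point the climb comes out as a barrier of 4.7 kcal/mol above the complex of the two partners, in electronic energy at B3LYP-D3(BJ)/def2-SVP in the gas phase. Beside it stands a barrier of 6.0 kcal/mol above the complex of the two partners, in electronic energy at ωB97M-V/def2-TZVP//B3LYP-D3(BJ)/def2-SVP in the gas phase.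

Do C4-C1 and C2-C7 change one after the other, or in the same part of the path? Along the path C4-C1 and C2-C7 change together. Along the path the bonds change in one stage.

Where does each of these two bonds reach the midpoint of its change? C4-C1 reaches half of its change at 51% of the stretch of the path in which the bonds change, and C2-C7 reaches half of its change at 52% of that stretch.

Now return to the atoms C4 and C1, and to C2 and C7. 51% of the way along the stretch of the path in which the bonds change, the electronic energy at B3LYP-D3(BJ)/def2-SVP in the gas phase lies 2.2 kcal/mol below the complex of the two partners; C4-C1 measures 2.17 Å (bond order 0.50), C2-C7 measures 2.20 Å (0.50).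

Note that the point at 51% of that stretch is not the path's end: its energy stands 74.7 kcal/mol above the minimum at the product end of the path. The calculation gives a -76.9 kcal/mol reaction energy between the minima at the two ends of the path, in electronic energy at B3LYP-D3(BJ)/def2-SVP in the gas phase.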